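`CC(C)(C)[S@H+:8][SiH2-:9]`

The bonds to be made and broken are Si9-H8 and S8-H8, in `CC(C)(C)[S@H+:8][SiH2-:9]>>CC(C)(C)[S:8][SiH3:9]`.

The step drawn here, read from left to right, is a shift of a hydrogen from sulfur to silicon in the Lewis adduct of a silylene with a single thiol molecule, the second half of the insertion into the S-H bond, computed in the gas phase.

Which bond is new and which is gone? On the product side, Si9-H8 is the new bond. S8-H8 is the bond that breaks, and these two are the only bonds drawn as changing. H8 is the atom shared between them: it is bound to S8 on the left and to Si9 on the right.

What is the molecule on the left? It is one molecule, drawn with separated formal charges: positive on S8, negative on Si9. A tert-butyl group sits on S8, which is drawn with a defined configuration. Two hydrogens besides the former H8 sit on Si9 once the step is over, and they are already there in the reactant.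

What is the molecule on the right? It is again one molecule, a neutral silyl sulfide. S8 and Si9 carry no formal charge here. S8 has no hydrogen and is drawn with no configuration, and Si9 carries three hydrogens, the former H8 among them.

The class is one in which one molecule becomes another; both reaction energies are taken between the reactant and the product, each at its lowest located minimum, the reactant side's energy being taken off the product side's; the geometries, the harmonic frequencies and the energies all come from one level, B3LYP-D3(BJ)/def2-SVP in the gas phase.

This step's reaction energy: -40.9 kcal/mol in electronic energy, -40.1 kcal/mol with zero-point energy; the correction is +0.8 kcal/mol.

Every vibration keeps some energy even at absolute zero, its zero-point energy, and the correction is the change of that energy; as many molecules leave as entered, and what changes is how stiff the vibrations are.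

Leaving the class aside and counting all 17,607 computed steps in which one molecule becomes another, none larger than 26 non-hydrogen atoms, the median of the corrections is 0.0 kcal/mol and four in five fall between -0.9 kcal/mol and +1.9 kcal/mol; so the rule by the count of molecules reads, for a step of no known class: its electronic reaction energy unchanged, with 1.9 kcal/mol as the margin.

Counting this class alone, 141 steps give a median correction of +0.8 kcal/mol, four in five between +0.7 kcal/mol and +1.0 kcal/mol; this step's own correction lies inside that range.

The class's own rule puts the reaction energy with zero-point energy of a further step of the class at its electronic reaction energy plus 0.8 kcal/mol, margin 0.2 kcal/mol, that range's farthest reach from its median, which covers at least four in five of the counted steps; it is the correction's spread that the margin measures: how accurate the reaction energy is at this level is another matter.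

This step by the count of molecules: -40.9 kcal/mol unchanged, against -40.1 kcal/mol from the calculation, a gap of 0.8 kcal/mol, inside the count's margin of 1.9 kcal/mol.

The class's rule on this step: -40.9 kcal/mol plus 0.8 kcal/mol gives -40.1 kcal/mol, which is the computed value to the tenth; on this step the class's rule is the closer of the two.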